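Structures before anything else: `N#Cc1cccc(/[CH:7]=[CH:3]/[CH2:5][B:4](F)F)c1>>N#Cc1cccc([C@H:7]([CH:3]=[CH2:5])[B:4](F)F)c1`. On the left, B4 carries two fluorines and sits on the methylene carbon C5. C5 is bonded to C3, C3 is double-bonded to C7, and C7 carries one hydrogen and the benzene ring, whose cyano group stands meta to the chain. On the right, B4 with its two fluorines sits on C7, C7 keeps the ring and its hydrogen, and C3 and C5 make up a vinyl end. So the three carbons stay linked in the same order, and the boron has moved from one end of that chain to the other. The ring and its cyano group are drawn alike on both sides. C7 is a stereocentre on the right, drawn as one of two mirror forms.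

Reading off the changes: B4-C7 forms and B4-C5 breaks. C5-C3 rises to a double bond, and C3-C7 drops to a single bond.

As drawn, from left to right, this step is a 1,3-borotropic shift of an allylboron compound.

The saddle point and the minima on both sides were optimised at B3LYP-D3(BJ)/def2-SVP. Each other level in these notes is a single point on those geometries. Open questions for later me: how high is the barrier of this step, what energy separates its two ends, and how far do those two numbers differ from level to level?

Convention for everything below: the setting, unless another is named: electronic energy, B3LYP-D3(BJ)/def2-SVP, the gas phase, with a barrier measured from the reactant at its lowest located minimum.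

The calculation arrives at a 33.0 kcal/mol barrier at B3LYP-D3(BJ)/def2-SVP in the gas phase, in electronic energy, above the reactant at its lowest located minimum. For the whole step, from left to right, it has a 6.8 kcal/mol reaction energy at B3LYP-D3(BJ)/def2-SVP in the gas phase, in electronic energy, between the reactant and the product, each at its lowest located minimum.

Now the other levels, one name at a time, beginning with B3LYP/def2-SVP. This level brings a 34.2 kcal/mol barrier at B3LYP/def2-SVP//B3LYP-D3(BJ)/def2-SVP in the gas phase, in electronic energy, above the reactant at its lowest located minimum. Its figure for the two ends is an 8.4 kcal/mol reaction energy at B3LYP/def2-SVP//B3LYP-D3(BJ)/def2-SVP in the gas phase, in electronic energy, between the reactant and the product, each at its lowest located minimum. With B3LYP-D3(BJ)/def2-SVP as the reference, B3LYP/def2-SVP//B3LYP-D3(BJ)/def2-SVP gives a barrier, counted from the reactant at its lowest located minimum, that is 1.2 kcal/mol higher, in electronic energy in the gas phase.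

What comes out when the reference keeps its name and swaps its basis set, at B3LYP-D3(BJ)/6-31G(d)? The answer is a 33.9 kcal/mol barrier at B3LYP-D3(BJ)/6-31G(d)//B3LYP-D3(BJ)/def2-SVP in the gas phase, in electronic energy, above the reactant at its lowest located minimum. Across the step there is a 6.5 kcal/mol reaction energy at B3LYP-D3(BJ)/6-31G(d)//B3LYP-D3(BJ)/def2-SVP in the gas phase, in electronic energy, between the reactant and the product, each at its lowest located minimum. Against the reference: with B3LYP-D3(BJ)/def2-SVP as the reference, B3LYP-D3(BJ)/6-31G(d)//B3LYP-D3(BJ)/def2-SVP moves the barrier, counted from the reactant at its lowest located minimum, by no more than 0.9 kcal/mol, in electronic energy in the gas phase: the two values count as about the same.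

Keep that basis set and change the functional: what does M06-2X/6-31G(d) give? The calculation yields a 29.2 kcal/mol barrier at M06-2X/6-31G(d)//B3LYP-D3(BJ)/def2-SVP in the gas phase, in electronic energy, above the reactant at its lowest located minimum. The two ends are separated by a 6.0 kcal/mol reaction energy at M06-2X/6-31G(d)//B3LYP-D3(BJ)/def2-SVP in the gas phase, in electronic energy, between the reactant and the product, each at its lowest located minimum. With B3LYP-D3(BJ)/def2-SVP as the reference, M06-2X/6-31G(d)//B3LYP-D3(BJ)/def2-SVP gives a barrier, counted from the reactant at its lowest located minimum, that is 3.8 kcal/mol lower, in electronic energy in the gas phase.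

And the same functional on another basis set, M06-2X/def2-TZVP? Here the step has a 30.7 kcal/mol barrier at M06-2X/def2-TZVP//B3LYP-D3(BJ)/def2-SVP in the gas phase, in electronic energy, above the reactant at its lowest located minimum. Its two ends come out with a 6.4 kcal/mol reaction energy at M06-2X/def2-TZVP//B3LYP-D3(BJ)/def2-SVP in the gas phase, in electronic energy, between the reactant and the product, each at its lowest located minimum. With B3LYP-D3(BJ)/def2-SVP as the reference, M06-2X/def2-TZVP//B3LYP-D3(BJ)/def2-SVP gives a barrier, counted from the reactant at its lowest located minimum, that is 2.3 kcal/mol lower, in electronic energy in the gas phase.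

One name remains, back on the basis set of the reference: the saddle point sits at a 30.7 kcal/mol barrier at ωB97X-D/def2-SVP//B3LYP-D3(BJ)/def2-SVP in the gas phase, in electronic energy, above the reactant at its lowest located minimum. The step as a whole carries a 6.1 kcal/mol reaction energy at ωB97X-D/def2-SVP//B3LYP-D3(BJ)/def2-SVP in the gas phase, in electronic energy, between the reactant and the product, each at its lowest located minimum. With B3LYP-D3(BJ)/def2-SVP as the reference, ωB97X-D/def2-SVP//B3LYP-D3(BJ)/def2-SVP gives a barrier, counted from the reactant at its lowest located minimum, that is 2.3 kcal/mol lower, in electronic energy in the gas phase.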